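`CO[B:5](OC)[CH2:1][C:7]#[CH:2].CC(C)[CH:3]=[O:4]>>CO[B:5](OC)[O:4][C@@H:3](C(C)C)[CH:2]=[C:7]=[CH2:1]`

`CO[B:5](OC)[CH2:1][C:7]#[CH:2].[CH2:3]=[O:4]>>CO[B:5](OC)[O:4][CH2:3][CH:2]=[C:7]=[CH2:1]`

The pair shown is made of two reactions of a single class: each time, from left to right as drawn, a propargylboration of an aldehyde, in which the far end of the triple bond takes the carbonyl carbon over a ring of six.

The single change between the two structures is the group on C3: the isopropyl member has an isopropyl group there, and the hydrogen member has a hydrogen in its place. The left-hand side of each reaction holds two molecules. One is the same in both members: a boron reagent with two methoxy groups on B5 and a methylene carbon, C1, linking B5 to the terminal alkyne C7-C2. The other is the aldehyde, with its carbonyl bond O4-C3: isobutyraldehyde in the isopropyl member, formaldehyde in the hydrogen member. The right-hand side of each reaction holds one molecule, an allene joined through C3 and O4 to B5, which now carries three oxygens. That side has two new bonds, C2-C3 and B5-O4, and C1-B5 is gone. C7-C1 rises to a double bond, C2-C7 drops from triple to double, and O4-C3 drops to a single bond. C3 is one of the atoms whose bonds change. The isopropyl group is bonded directly to C3 on the left-hand side and on the right-hand side, where C3 also holds C2.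

One definition serves both members: right-hand side less left-hand side, taken between the separate, relaxed molecules of the two sides; the four reaction energies are electronic energies, computed for the gas phase; structures are not part of the comparison: reactants and products are those optimised at B3LYP-D3(BJ)/def2-SVP for both levels; reaction energies are ranked with their signs, the more negative being the lower, and not ranked at 1.0 kcal/mol or less apart.

At M06-2X/def2-TZVP the isopropyl member shows a reaction energy of -45.8 kcal/mol, the hydrogen member one of -51.3 kcal/mol; the two differ by 5.5 kcal/mol, with the hydrogen member the lower.

The reaction energies at ωB97M-V/def2-TZVP are -44.2 kcal/mol (the isopropyl member) and -48.8 kcal/mol (the hydrogen member): the hydrogen member is lower in reaction energy by 4.6 kcal/mol.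

The difference, the hydrogen member's reaction energy less the isopropyl member's, is what a formal exchange would cost or give: the hydrogen member's reaction forwards together with the isopropyl member's backwards.

As the level changes, the isopropyl member's reaction energy shifts by +1.6 kcal/mol, the hydrogen member's by +2.5 kcal/mol: the difference goes from -5.5 kcal/mol to -4.6 kcal/mol, a change of 0.9 kcal/mol.

Within the class (37 counted pairs from 41 reactions), 0.5 kcal/mol is the median size of a difference's change, 1.7 kcal/mol that of a reaction energy's shift; in eight pairs out of ten the change is 0.7 kcal/mol or less; 30 pairs can be ranked at M06-2X/def2-TZVP, and at ωB97M-V/def2-TZVP the ranking is unchanged in 25, reversed in none and lost, as too close, in 5; this pair was itself counted for the class.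

Given a further pair from this class, the difference at ωB97M-V/def2-TZVP can be put equal to the one at M06-2X/def2-TZVP, a rule that is off by 0.7 kcal/mol or less eight times out of ten; in 25 of the 30 ranked pairs the lower member stays the same; for a single reaction energy the median shift is 1.7 kcal/mol: at least twice a difference's 0.5 kcal/mol; the accuracy of either level is not what these counts test.

This pair's own difference changes by 0.9 kcal/mol between the two settings, outside the rule's 0.7 kcal/mol; at M06-2X/def2-TZVP as at ωB97M-V/def2-TZVP, the lower reaction energy belongs to the hydrogen member.

How often such an estimate holds was counted on some computed cases of the class; for further cases it may hold less often.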